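On seeing the structures, the forecaster thought of a loss of molecular hydrogen tied to the migration of a third hydrogen. What has to be known before anything can be said about a barrier? Only what the drawing shows. The reactant `O=C1C[CH2:7][C@@H:1]1[OH:4]` is a four-membered ring that carries a ketone and, on the neighbouring carbon C1, a hydroxyl group. In `O=C1C[CH2:7][C@@H:1]1[OH:4]>>[H][H].O=C1C[CH2:7][C:1]1=[O:4]` the bond O4-H4 breaks, C7-H7 breaks, and H4-H7 forms as a new molecule of hydrogen. The bond C1-H1 breaks as well, and C7-H1 forms, so that C7 keeps its count of hydrogens. O4-C1 rises to a double bond, and what remains is `O=C1CCC1=O`.

The forecaster reasoned that the small carbon ring could not flex enough to bring the hydrogens into good alignment. It reasoned that the groups would give no help. The forecaster judged H1 a poor hydride next to the ketone, and it thought C7 an ordinary methylene that should not give up H7 easily. The product was expected to draw no special stabilisation from its two adjacent carbonyl groups. The forecaster pictured a distorted transition state with several partial bonds, so it expected a very high barrier. The forecaster argued that much bond breaking would have to be advanced before the new hydrogen molecule and the new carbonyl group could pay back, so the transition state should be late. It expected the bond from oxygen to H4 to be clearly stretched there, and it expected the contact between H4 and H7 to stand close to its final length.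

What does the saddle point look like? The reacting atoms form a ring of six atoms, and the optimised structure has a single imaginary frequency of 925i cm-1. Which distance should be asked about at the start? The one that makes the hydrogen molecule: the calculation finds an H4-H7 distance of 0.86 Å at the transition state, beside an H4-H7 distance of 0.76 Å at the product end of the path. The blind forecast of 1.05 Å for H4-H7 at the transition state is 0.19 Å longer than the calculated value. Next comes the hydroxyl bond, which begins as an O4-H4 distance of 0.97 Å at the reactant end of the path and appears in the saddle-point geometry as an O4-H4 distance of 1.61 Å at the transition state. On that stretch, the forecast of 1.35 Å for O4-H4 is 0.26 Å shorter than the calculated value.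

Where are the two bonds of C7 and the bond of the migrating hydrogen? For the pair at C7, C7-H1 at the transition state, 1.86 Å, is shorter than C7-H7, 1.97 Å. For the hydrogen that has to move, C1-H1 at the transition state, 1.16 Å, is shorter than C7-H7, 1.97 Å.

Distances alone do not say how far a bond has come, and a measure is needed: charges are IAO charges and bond orders are Wiberg bond orders in the IAO basis. By that measure O4-H4 has made 77% of its change in bond order at the transition state, and C7-H7 has made 80% of its change in bond order. The new hydrogen molecule is asked about next: H4-H7 has made 73% of its change in bond order. The migration is the other matter: C1-H1 has made 22% of its change in bond order, and C7-H1 has made 15% of its change in bond order. As for the sequence, along the path C1-H1 lags behind O4-H4, and along the path H4-H7 changes before C7-H1. Does this split the path into parts? In the calculation the path has a single stage. What do these bonds come to as a whole? On average the several forming and breaking bonds stand at 53% of their change in bond order at the transition state. Concerning the place of the saddle point on the path, the blind forecast that the transition state would be late does not hold: the transition state is central.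

Which motion carries the molecule over the top? In the mode, O4-H4 makes up 39% of the stretching of the several forming and breaking bonds in the imaginary mode, and C7-H7 makes up 37% of the stretching of the several forming and breaking bonds in the imaginary mode.

Does charge move with the two departing hydrogens? H4 goes from 0.35 e on H4 at the reactant end of the path to 0.10 e on H4 at the transition state. H7 goes from 0.14 e on H7 at the reactant end of the path to -0.08 e on H7 at the transition state.

How high is all this? A convention has to be fixed before any energy is named: what follows is electronic energy at B3LYP-D3(BJ)/def2-SVP in the gas phase wherever nothing else is named, with each barrier counted from the minimum at the reactant end of the path. The two ends of the path are separated by a 22.1 kcal/mol reaction energy in electronic energy between the minima at the two ends of the path at B3LYP-D3(BJ)/def2-SVP in the gas phase. The climb to the saddle point comes out as a barrier of 99.2 kcal/mol in electronic energy above the minimum at the reactant end of the path at B3LYP-D3(BJ)/def2-SVP in the gas phase. The blind forecast of 96.0 kcal/mol for the barrier in electronic energy above the minimum at the reactant end of the path at B3LYP-D3(BJ)/def2-SVP in the gas phase lies 3.2 kcal/mol under the calculated value. For steps of this kind the more reliable ωB97M-V/def2-TZVP puts the barrier about 7 kcal/mol higher than B3LYP-D3(BJ)/def2-SVP does, which would make it about 106 kcal/mol for this step.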